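How high is the barrier for this motion, and which shape does the ring pass through on the way? Start with the drawing: `c1cc(F)ccc1C(c1ccc(cc1)F)CC[CH2:5][N:4]1[CH2:1][CH2:2][CH:8]([CH2:6][CH2:7]1)[N:3]1S(=O)(=O)NCc2ccccc21`. The moving part is the saturated ring C2-C1-N4-C7-C6-C8, with N4 as its nitrogen and C8 across the ring from it. The step is a piperidine ring leaving its chair. No bond forms or breaks anywhere along the path, and the start and the end are drawn alike, which leaves the whole story to the folding of this ring. Now the groups on it. N4 carries C5, the first carbon of a saturated chain whose far carbon bears a pair of fluorophenyl rings, each with its fluorine opposite the point of attachment. C8 carries N3, a nitrogen inside a second ring that also holds a sulfonyl group and a further nitrogen and is fused to a benzene ring. C1, C2, C6 and C7 are plain methylene carbons. The source of both energies and geometries is OrbMol v2 (a neural network potential). The drawing leaves several things open. Where do C5 and N3 stand at the start, and which form does the ring reach? In the chair, C5 on N4 is equatorial and N3 on C8 is equatorial. A chair stands at the start and a boat-like form at the end. What does N4 do along the way? The angle sum at N4 moves from about 340° through 333° in the transition state to about 340°. And how puckered is the ring at each point? At the saddle point the ring's puckering amplitude comes to 0.59 Å; it is 0.58 Å in the chair and 0.68 Å in the boat-like form. The potential approximates ωB97M-V with def2-TZVPD. That leaves the energies along this path, and the question from the top of these notes. Energies are gas-phase electronic energy, measured from the starting minimum. Climbing out of the chair takes a barrier of 8.9 kcal/mol. The barrier rests on a single initial conformer. Where does the final form sit against the start? Counted from the start, the final form is 6.5 kcal/mol higher. That leaves 2.4 kcal/mol for the reverse step. Does the path go on to the other chair? The inverted chair lies beyond this step and was left out.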